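`CC[C:5]#[N+:4][CH2-:3].FC(F)(F)[C:7]1=[CH:9]CCC1`

Two bonds have to be made here, C5-C7 and C3-C9, and the reaction on our board is `CC[C:5]#[N+:4][CH2-:3].FC(F)(F)[C:7]1=[CH:9]CCC1>>CC[C:5]1=[N:4][CH2:3][C@H:9]2CCC[C@@:7]12C(F)(F)F`. As drawn, from left to right, this step is a 1,3-dipolar cycloaddition of a nitrile ylide to an alkene.

Let us read the partners atom by atom. In the nitrile ylide `CC[C:5]#[N+:4][CH2-:3]`, the ethyl group sits on C5, and the chain runs from C5 through N4 to C3, the methylene end with its two hydrogens. N4 carries the formal positive charge and C3 the formal negative charge. The chain also holds a carbon-nitrogen triple bond, and in the product that bond is drawn double. In the alkene `FC(F)(F)[C:7]1=[CH:9]CCC1`, the ring has five atoms. C7 and C9 are its two alkene carbons, C7 bears the trifluoromethyl group, and C9 bears one hydrogen. The other three ring atoms are methylene groups, and they take no part in the drawn change.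

Now we join the two partners on the board. C5 meets C7, C3 meets C9, and each of these four atoms takes part in one new bond. C7-C9 drops to a single bond. The product, `CC[C:5]1=[N:4][CH2:3][C@H:9]2CCC[C@@:7]12C(F)(F)F`, has two rings, and each ring has five atoms. C7 and C9 are shared by both rings. In the product, C7 has four carbon neighbours: C5, C9, the trifluoromethyl carbon and a ring methylene.

Now to the path, and we need two conventions for it. Unless the sentence names something else, read every energy as electronic energy at B3LYP-D3(BJ)/def2-SVP in the gas phase and every barrier as measured from the complex of the two partners. By bond order is meant the Wiberg bond order in the IAO basis, by charge the IAO charge.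

Looking at C5 against C7 and C3 against C9 in the calculation, at 24% of the stretch of the path in which the bonds change, the electronic energy at B3LYP-D3(BJ)/def2-SVP in the gas phase is 5.4 kcal/mol above the complex of the two partners, with C5-C7 at 2.58 Å (bond order 0.11), C3-C9 at 2.73 Å (0.12).

Where does the transition state lie? 36% of the stretch of the path in which the bonds change lies before the transition state.

How high does it stand? The calculation gives a barrier of 6.2 kcal/mol at B3LYP-D3(BJ)/def2-SVP in the gas phase, in electronic energy, above the complex of the two partners. Beside it stands a barrier of 8.0 kcal/mol at ωB97M-V/def2-TZVP//B3LYP-D3(BJ)/def2-SVP in the gas phase, in electronic energy, above the complex of the two partners.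

And how far have the forming bonds come at that saddle point? Early or late is judged here by the bond orders: on average the two forming bonds have come 21% of their way at the transition state (early under 40%, late over 60%), which makes it early; the place on the way, in per cent of the stretch, is a second measure.

Turning again to C5-C7 and C3-C9 on the computed path, at 100% of the stretch of the path in which the bonds change, the electronic energy at B3LYP-D3(BJ)/def2-SVP in the gas phase is 50.3 kcal/mol below the complex of the two partners, with C5-C7 at 1.76 Å (bond order 0.87), C3-C9 at 1.58 Å (0.96).

From the point at 100% of that stretch the energy has 16.7 kcal/mol yet to fall to the minimum at the product end of the path. For the step as a whole, the calculation finds a -67.0 kcal/mol reaction energy at B3LYP-D3(BJ)/def2-SVP in the gas phase, in electronic energy, between the minima at the two ends of the path. B3LYP-D3(BJ)/def2-SVP puts this step's reaction energy too high: on the same geometries ωB97M-V/def2-TZVP gives -74.9 kcal/mol.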